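Which groups sit on the reacting atoms of `C[C:2]1=[CH:4][C@@H:3](F)[O:6]1>>C[C:2](/[CH:4]=[CH:3]\F)=[O:6]`? C3 carries a fluorine and a hydrogen and is the stereocentre of the reactant, C4 carries one hydrogen, and C2 carries the methyl group.

The step drawn here, read from left to right, is a four-electron ring opening of a 2H-oxete.

What is the reactant? It is a ring of four atoms, O6, C2, C4 and C3, with a double bond between C2 and C4, and with O6 joined to both C2 and C3.

Which bonds change? O6-C3 breaks, and the ring opens. O6-C2 rises to a double bond. C2-C4 drops to a single bond. C4-C3 rises to a double bond.

What is the product? It is an open-chain enone: C2 is a ketone carbon, and the fluorine on C3 stands cis to C2 across C4-C3 as drawn.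

All barriers rest on electronic energies from B3LYP-D3(BJ)/def2-SVP; each barrier stands above the reactant at its lowest located minimum; no structure was relaxed in a solvent model: each such model acts on the gas-phase geometries as they are.

This step has a barrier of 30.7 kcal/mol in the gas phase and one of 29.9 kcal/mol in a conductor-like polarizable continuum model of toluene; the shift with the change of medium is -0.8 kcal/mol.

Taking the 318 counted steps of the class together, the same change of medium shifts the barrier by -0.9 kcal/mol in the median, and by -1.3 kcal/mol to -0.4 kcal/mol in eight of ten; this step belongs to those counted and lies within that span.

As for a further step of this class, its barrier in the gas phase less 0.9 kcal/mol stands for the one in the conductor-like model of toluene, in most cases within 0.5 kcal/mol, the farthest that the span runs from its median; what the margin covers is the shift's spread among the counted steps, not a model's error; at 0.5 kcal/mol the margin is over half of the median's 0.9 kcal/mol: the rule says which way the barrier shifts rather than how far.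

On the present step 30.7 kcal/mol less 0.9 kcal/mol comes out at 29.8 kcal/mol; the calculation in the conductor-like model of toluene gives 29.9 kcal/mol, so that 0.1 kcal/mol lies between the two, inside the margin; without the 0.9 kcal/mol of the rule the gap is 0.8 kcal/mol.

How often such an estimate holds was counted on some computed cases of the class; for further cases it may hold less often.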